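Bonds to keep straight in `CCC/[CH:6]=[CH:5]\[CH2:9][B:2](C)C>>CCC[C@H:6]([CH:5]=[CH2:9])[B:2](C)C`: B2-C6 has to form and B2-C9 has to break. The step drawn here, read from left to right, is a 1,3-borotropic shift of an allylboron compound.

Start on the left, with `CCC/[CH:6]=[CH:5]\[CH2:9][B:2](C)C`. Boron B2 is three-coordinate: it carries two methyl groups and the methylene carbon C9, and nothing else. C9 is joined to C5, and C5 is doubly bonded to C6. C6 holds one hydrogen and a propyl group, C5 holds one hydrogen and no other group, and C9 holds two hydrogens beside the boron. The double bond is drawn cis: the propyl group on C6 and the methylene C9 on C5 stand on the same side of it. No atom carries a formal charge.

Now the right side, `CCC[C@H:6]([CH:5]=[CH2:9])[B:2](C)C`. B2 again carries its two methyl groups and one further carbon, but that carbon is now C6. C6 is a saturated carbon with four different groups on it: hydrogen, the propyl group, the boron and C5, and the product is drawn with a defined configuration at that centre. C5 is doubly bonded to C9, which is now a terminal methylene, so C6 bears a vinyl group.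

Bond by bond, then. B2-C6 forms. B2-C9 breaks. C9-C5 rises to a double bond. C5-C6 drops to a single bond. No hydrogen moves, and the bonds to the two methyl groups on boron and to the propyl group stay as they are. The boron goes from one end of the three-carbon chain C9, C5, C6 to the other, and C5 stays in the middle of that chain. The two ends carry different groups: C9, the end the boron leaves, has C5 as its one carbon neighbour, while C6, the end where the boron arrives, has two carbon neighbours, C5 and the propyl group. C6 goes from a doubly bonded carbon to a saturated one, and C9 goes the reverse way.

At B3LYP-D3(BJ)/def2-SVP in the gas phase: electronic energies, counted from the minimum at the reactant end of the path; a bond's progress is the share made of its change in Wiberg bond order between the path's two ends. The barrier comes to 17.1 kcal/mol, the reaction energy to +4.5 kcal/mol. The saddle point has B2-C6 at 1.83 Å (bond order 0.59) and B2-C9 at 1.84 Å (bond order 0.58). The 135 steps of its class, computed alike, have a median of 54% for how far the two forming and breaking bonds have come at the saddle point, and eight of ten lie between 49% and 59%; here it is 52% on the mean: this step lies inside that span. Up to a reaction energy of +4.5 kcal/mol, their median, these steps make up the less uphill half, with saddle points at a median of 52%; the other half at 54%: 2 points apart, the less uphill half the less far along, but step by step the tie is weak (a correlation of +0.49 between reaction energy and progress; under +0.50): in this class the two halves do not part clearly; this step is of the less uphill half. Over 154 classes computed alike the classes' saddle points lie at a median of 26% in the most downhill third of the classes, by their median reaction energies (-108.0 kcal/mol to -35.0 kcal/mol), of 39% in the middle third and of 51% in the third at the uphill end (-10.0 kcal/mol to +38.3 kcal/mol); this step's class, at +4.5 kcal/mol, stands in the last third; for related steps textbooks know this direction, the more downhill the earlier the saddle point, as the Hammond postulate. Within 5 points of the median of this step's class: there lie eight of ten or more of its steps, and so much a next step of the class has to allow for.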